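`CO[C:6]1=[CH:1][CH:2]=[CH:3][C@@H:9]1[SiH3:7]>>CO[C@@:6]1([SiH3:7])[CH:1]=[CH:2][CH:3]=[CH:9]1`

`O=C(C(F)(F)F)[C:6]1=[CH:1][CH:2]=[CH:3][C@@H:9]1[SiH3:7]>>O=C(C(F)(F)F)[C@@:6]1([SiH3:7])[CH:1]=[CH:2][CH:3]=[CH:9]1`

The two reactions drawn here belong to one class: read from left to right, each is a [1,5]-sigmatropic shift of a silyl group around a cyclopentadiene ring.

The single change between the two structures is the group on C6: the methoxy member carries a methoxy group there, bound through its oxygen, and the trifluoroacetyl member carries a trifluoroacetyl group, bound through its carbonyl carbon, which also bears a trifluoromethyl group. Every other atom is the same in both. Each reactant is built on a five-membered carbon ring with two ring double bonds. Around that ring the atoms run C6, C1, C2, C3, C9, and C9 is also bonded to C6. As drawn, C6-C1 and C2-C3 are the double bonds, and C9 is the saturated ring carbon, holding one hydrogen and the silyl group through Si7. In both members Si7-C9 breaks and Si7-C6 forms. C6-C1 drops to a single bond and C2-C3 drops to a single bond; C1-C2 rises to a double bond and C9-C3 rises to a double bond. The changed group stands directly on a reacting atom: C6 gains the silyl group and keeps its substituent. Each product is a cyclopentadiene with C6 as the saturated carbon, bearing the silyl group and the methoxy or trifluoroacetyl group, and with C9 as a doubly bonded ring carbon holding one hydrogen.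

Gaps of 1.0 kcal/mol or less are left uncalled; the geometries come from B3LYP-D3(BJ)/def2-SVP for both kinds of energy, the harmonic frequencies from the same level; the zero of both barriers is the reactant at its lowest located minimum; the level B3LYP-D3(BJ)/def2-SVP and the gas phase apply to every barrier here; for the free energies every molecule counts as an ideal gas at 1 atm and 298.15 K.

In electronic energy the calculation gives 20.9 kcal/mol for the methoxy member and 17.2 kcal/mol for the trifluoroacetyl member; the gap is 3.7 kcal/mol, and the lower barrier is the trifluoroacetyl member's.

In free energy the barrier is 21.2 kcal/mol for the methoxy member and 17.7 kcal/mol for the trifluoroacetyl member: the trifluoroacetyl member has the lower barrier, by 3.5 kcal/mol.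

Between electronic energy and free energy the two barriers move by +0.3 kcal/mol (the methoxy member) and +0.5 kcal/mol (the trifluoroacetyl member); taken as the trifluoroacetyl member's barrier less the methoxy member's, the gap is -3.7 kcal/mol in electronic energy and -3.5 kcal/mol in free energy, a move of 0.2 kcal/mol.

With 132 pairs of 107 reactions of this class counted, a gap moves by 0.3 kcal/mol in the median where a barrier moves by 0.5 kcal/mol (sizes alone), and by 0.6 kcal/mol or less in eight pairs of ten; 98 of the pairs have a gap that is called in electronic energy: in free energy the order is kept in 93 of these, turned round in none and too close to call in 5; the count takes in this pair too.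

With a further pair of the class in view, the estimate of the gap in free energy is the gap in electronic energy, to within 0.6 kcal/mol in eight cases of ten; the barriers themselves move somewhat further: 0.5 kcal/mol in the median against 0.3 kcal/mol, less than twice as far; these numbers are on the change of the kind of energy alone, not on how true the harmonic treatment is.

Worked on this pair: a move of 0.2 kcal/mol, within the allowance of 0.6 kcal/mol; the trifluoroacetyl member has the lower barrier in electronic energy and in free energy alike: the order holds.

How often such an estimate holds was counted on some computed cases of the class; for further cases it may hold less often.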